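`CC[S-:8].COC[CH2:9][Br:3]`

Before any number is quoted, ask what the step has to do. S8-C9 forms and C9-Br3 breaks, and nothing else in the drawing changes. The sulfur S8 carries the negative charge in `CC[S-:8]`. The carbon C9 is a methylene group in `COC[CH2:9][Br:3]`, bonded to bromine Br3 on one side and to the methylene that bears the methoxy group on the other. On the right stand the thioether `CC[S:8][CH2:9]COC` and `[Br-:3]`, so the charge ends on Br3.

How high is the saddle point between the two sides? And high in which sense, given that one and the same structure can be quoted in several kinds of energy? A convention has to be fixed at the outset: the level is ωB97M-V/def2-TZVP//B3LYP-D3(BJ)/ma-def2-SVP (with p functions on hydrogen) in a conductor-like polarizable continuum model of acetonitrile and the energies are given in electronic energy, unless something else is named; a barrier is counted from the separated molecules; the geometries were optimised in that medium too.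

With that settled, the calculation finds a 10.4 kcal/mol barrier in electronic energy above the separated molecules at ωB97M-V/def2-TZVP//B3LYP-D3(BJ)/ma-def2-SVP (with p functions on hydrogen) in a conductor-like polarizable continuum model of acetonitrile.

What has to be known next is the vibrational ground level. Zero-point energy is the vibrational energy that a molecule keeps even in its ground state, summed over all of its modes. For this saddle point, going from electronic energy to electronic energy with zero-point energy at B3LYP-D3(BJ)/ma-def2-SVP (with p functions on hydrogen) in a conductor-like polarizable continuum model of acetonitrile moves the barrier, counted from the separated molecules, by 0.2 kcal/mol, which counts as about the same.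

Does the thermal correction to enthalpy change the count? Here the computed frequencies say that going from electronic energy to enthalpy at B3LYP-D3(BJ)/ma-def2-SVP (with p functions on hydrogen) in a conductor-like polarizable continuum model of acetonitrile moves the barrier, counted from the separated molecules, by 0.2 kcal/mol, which counts as about the same.

What happens once two separate molecules are weighed against a single saddle point in free energy? Going from electronic energy to free energy (harmonic, 1 atm) at B3LYP-D3(BJ)/ma-def2-SVP (with p functions on hydrogen) in a conductor-like polarizable continuum model of acetonitrile raises the barrier, counted from the separated molecules, by 9.8 kcal/mol. The resulting figure is a 20.2 kcal/mol barrier in free energy (harmonic, 1 atm) above the separated molecules at ωB97M-V/def2-TZVP//B3LYP-D3(BJ)/ma-def2-SVP (with p functions on hydrogen) in a conductor-like polarizable continuum model of acetonitrile.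

A sceptic then asks to which standard state that refers. Referred to the other one, the same saddle point stands as an 18.3 kcal/mol barrier in free energy (harmonic, 1 M) above the separated molecules at ωB97M-V/def2-TZVP//B3LYP-D3(BJ)/ma-def2-SVP (with p functions on hydrogen) in a conductor-like polarizable continuum model of acetonitrile.

One question is still open: how are the softest vibrations counted, which the harmonic formula handles poorly? With these modes treated in the other way, going from electronic energy to free energy (low modes after Grimme, 1 atm) at B3LYP-D3(BJ)/ma-def2-SVP (with p functions on hydrogen) in a conductor-like polarizable continuum model of acetonitrile raises the barrier, counted from the separated molecules, by 11.3 kcal/mol. In that treatment the step has a 19.9 kcal/mol barrier in free energy (low modes after Grimme, 1 M) above the separated molecules at ωB97M-V/def2-TZVP//B3LYP-D3(BJ)/ma-def2-SVP (with p functions on hydrogen) in a conductor-like polarizable continuum model of acetonitrile, and beside it comes a 21.7 kcal/mol barrier in free energy (low modes after Grimme, 1 atm) above the separated molecules at ωB97M-V/def2-TZVP//B3LYP-D3(BJ)/ma-def2-SVP (with p functions on hydrogen) in a conductor-like polarizable continuum model of acetonitrile.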